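Question: for the ring closure between `[CH2:4]=[CH:9][C:2](=[CH2:5])CC` and `N#C/[CH:1]=[CH:8]/Cl` that gives `CCC1=CC[C@H](C#N)[C@@H](Cl)C1`, how high is the barrier, how long are the two forming bonds at the saddle point, and where on the path does that saddle point lie?

The forecaster reasoned that the cyano group and the chlorine would both pull electron density out of the double bond C1-C8. It thought that the cyano group would do the greater part of that work. The forecaster argued that the ethyl group on C2 should push density into the four-carbon chain and enlarge the orbital lobe on C5. On the other molecule it expected the larger accepting lobe on C8, the carbon remote from the cyano group. The forecaster concluded that C5 and C8 would be the best orbital match, and it expected their contact to be the closer of the two at the saddle point. The contact between C4 and C1 was expected to stay the longer one. The forecaster thought that the chlorine on C8 would resist the approach somewhat, so the difference between the two lengths should be moderate. It pictured a saddle point at the middle of the path, with both new bonds expected to be long against ordinary single bonds. For the energy the forecaster assumed a small electronic cost, and it reasoned that joining two free molecules into one would add a large entropic cost.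

Now the names of the two molecules: partner A is `[CH2:4]=[CH:9][C:2](=[CH2:5])CC`, which bears C2, C4, C5 and C9, and partner B is `N#C/[CH:1]=[CH:8]/Cl`, which bears C1 and C8. As drawn, C4-C1 forms and C5-C8 forms, which closes a six-membered carbon ring. C9-C2 rises to a double bond. C4-C9 drops to a single bond, C2-C5 drops to a single bond, and C1-C8 drops to a single bond.

The geometry comes before the energy. The optimised endo saddle point, in which the reacting atoms form a ring of six, has C4-C1 measuring 2.36 Å at the transition state. The forecast of 2.35 Å for C4-C1 is 0.01 Å shorter than the calculated value and counts as a hit. Across the ring the same structure shows C5-C8 measuring 2.18 Å. On this second contact, the forecast of 2.20 Å for C5-C8 is 0.02 Å longer than the calculated value and counts as a hit.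

How far have the bonds come at that point? A convention is needed for this: by bond order is meant the Wiberg bond order in the IAO basis, by charge the IAO charge. In the calculation, C4-C1 has covered 29% of the way to its product bond order at the transition state, and C5-C8 has covered 39% of the way to its product bond order. As a mean, the two forming bonds have made 34% of their change in bond order on average. Concerning the place of the saddle point on the path, the blind forecast that the transition state would be central does not hold: the saddle point is early.

What remains is the height of the barrier. The convention for energies is this: unless something else is named, an energy here is a free energy (low modes after Grimme, 1 atm) at B3LYP-D3(BJ)/def2-SVP in the gas phase, and a barrier is counted from the separated molecules. Computed without thermal terms, the climb is a barrier in electronic energy above the separated molecules at B3LYP-D3(BJ)/def2-SVP in the gas phase that comes to 12.1 kcal/mol. With them, the calculation arrives at a barrier in free energy (low modes after Grimme, 1 atm) above the separated molecules at B3LYP-D3(BJ)/def2-SVP in the gas phase that comes to 27.4 kcal/mol. The blind forecast of 26.0 kcal/mol for the barrier in free energy (low modes after Grimme, 1 atm) above the separated molecules at B3LYP-D3(BJ)/def2-SVP in the gas phase lies 1.4 kcal/mol under the calculated value and counts as a hit. With the geometries unchanged, a better level, ωB97M-V/def2-TZVP, gives this step an electronic barrier of 19.2 kcal/mol.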